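I start with the drawing. The reaction as drawn is `O=[C:3]=[C:8](F)F.CC(C)[C:1]#[C:5]C(F)(F)F>>CC(C)[C:1]1=[C:5](C(F)(F)F)[C:8](F)(F)[C:3]1=O`. On the left stand two molecules. In one, C3 carries an oxygen by a double bond and is double-bonded to C8 as well, and C8 carries two fluorines. In the other, C1 and C5 share a triple bond. C1 carries an isopropyl group and C5 carries a trifluoromethyl group. On the right stands one molecule with a four-membered ring. Two bonds form: C8-C5 and C3-C1. C8-C3 drops to a single bond. C1-C5 goes from triple to double as drawn, and C3 keeps its oxygen.

As drawn, from left to right, this step is a [2+2] cycloaddition of a ketene with an alkyne to a cyclobutenone.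

Now I write down what is open. How high is the climb to the saddle point? From which starting point do I count it? How far does the number move with the level of theory, and how far with the medium? Where does the step end?

I need a convention for the count. Here the level is ωB97M-V/def2-TZVP//B3LYP-D3(BJ)/def2-SVP in the gas phase, energies are told in electronic energy and a barrier is measured from the separated molecules, save where something else is named.

I commit to one number: the step has a barrier of 10.0 kcal/mol at ωB97M-V/def2-TZVP//B3LYP-D3(BJ)/def2-SVP in the gas phase, in electronic energy, above the separated molecules.

Next, the starting point. The reactant end of the path is a minimum, the complex of the two partners. I treat it as a starting point of its own. Now the step has a barrier of 13.4 kcal/mol at ωB97M-V/def2-TZVP//B3LYP-D3(BJ)/def2-SVP in the gas phase, in electronic energy, above the complex of the two partners. How far apart do the two zeros lie at the geometry's own level? Counted from the complex of the two partners the barrier in electronic energy at B3LYP-D3(BJ)/def2-SVP in the gas phase is 5.7 kcal/mol higher than counted from the separated molecules. The depth of the complex is no sharp number here: in a double-zeta basis close partners borrow each other's basis functions, and that lowers both the complex and the transition state by a few kcal/mol against the separated molecules.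

Now I leave the structures alone and change only the method. One set of structures, the saddle point and the minima on both sides as optimised at B3LYP-D3(BJ)/def2-SVP, gives a barrier in electronic energy above the separated molecules in the gas phase of 5.1 kcal/mol at B3LYP-D3(BJ)/def2-SVP, 10.4 kcal/mol at M06-2X/def2-TZVP, 3.2 kcal/mol at PBE0-D3(BJ)/def2-SVP, 10.1 kcal/mol at ωB97X-D/6-311+G(d,p) and 10.0 kcal/mol at ωB97M-V/def2-TZVP.

I take the shifts one at a time. To begin, with B3LYP-D3(BJ)/def2-SVP as the reference, M06-2X/def2-TZVP//B3LYP-D3(BJ)/def2-SVP gives a barrier, counted from the separated molecules, that is 5.3 kcal/mol higher, in electronic energy in the gas phase. Next, with B3LYP-D3(BJ)/def2-SVP as the reference, PBE0-D3(BJ)/def2-SVP//B3LYP-D3(BJ)/def2-SVP gives a barrier, counted from the separated molecules, that is 1.9 kcal/mol lower, in electronic energy in the gas phase. And with B3LYP-D3(BJ)/def2-SVP as the reference, ωB97X-D/6-311+G(d,p)//B3LYP-D3(BJ)/def2-SVP gives a barrier, counted from the separated molecules, that is 5.0 kcal/mol higher, in electronic energy in the gas phase.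

The medium is left, so I go through the continuum models, one solvent at a time. Going from the gas phase to a conductor-like polarizable continuum model of toluene at B3LYP-D3(BJ)/def2-SVP, in electronic energy, moves the barrier, counted from the separated molecules, by 0.4 kcal/mol: the two values count as about the same. Going from the gas phase to the SMD (solvation model based on density) continuum model of toluene at B3LYP-D3(BJ)/def2-SVP, in electronic energy, moves the barrier, counted from the separated molecules, by 0.6 kcal/mol: the two values count as about the same. Now the other solvent. Going from the gas phase to a conductor-like polarizable continuum model of acetonitrile at B3LYP-D3(BJ)/def2-SVP, in electronic energy, moves the barrier, counted from the separated molecules, by 0.7 kcal/mol: the two values count as about the same. Going from the gas phase to the SMD (solvation model based on density) continuum model of acetonitrile at B3LYP-D3(BJ)/def2-SVP, in electronic energy, lowers the barrier, counted from the separated molecules, by 1.3 kcal/mol.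

One question remains: where does the step lead? The path ends with a reaction energy of -68.4 kcal/mol at B3LYP-D3(BJ)/def2-SVP in the gas phase, in electronic energy, between the minima at the two ends of the path. The step has a reaction energy of -69.6 kcal/mol at ωB97M-V/def2-TZVP//B3LYP-D3(BJ)/def2-SVP in the gas phase, in electronic energy, between the minima at the two ends of the path.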